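Start with the ring, `C[C:4]1=[C:2](Cl)[C:8](=O)[C:3](=[O:7])[N:9]1C`: five atoms, one nitrogen and four carbons. N9 carries a methyl group and is joined to C3 and C4. C4 carries the second methyl group and stands in a double bond to C2, and C2 carries the chlorine. C8 and C3 are both carbonyl carbons, side by side. O7 is the oxygen on C3; the oxygen on C8 has no label. So C3 is an amide carbonyl, bonded to N9, and C8 is a ketone carbonyl, bonded to C2, with the bond C3-C8 joining the two. N9 links the amide carbonyl to the alkene carbon C4. No ring atom carries a hydrogen; the only hydrogens are those of the two methyl groups.

The reaction to read is `C[C:4]1=[C:2](Cl)[C:8](=O)[C:3](=[O:7])[N:9]1C>>C/[C:4]([C:2](Cl)=[C:8]=O)=[N:9]\C.[C-:3]#[O+:7]`.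

Look at C3. Its only neighbours are N9, C8 and O7. Take N9 and C8 away from it and what remains is C3 and O7, a molecule of carbon monoxide, `[C-:3]#[O+:7]`. Two bonds break, N9-C3 and C3-C8, and the ring is gone. C3-O7 ends as a triple bond.

What stays behind is an open chain, `C/[N:9]=[C:4](\C)[C:2](Cl)=[C:8]=O`, with two loose ends, N9 and C8. Each end settles its valence within the chain. N9-C4 rises to a double bond, and that end of the chain is now an imine, with its methyl groups still on N9 and C4. C2-C4 drops to a single bond. C8-C2 rises to a double bond, and C8, still holding its oxygen, ends as the central carbon of a ketene, doubly bonded on both sides. The chlorine stays on C2. Chain and carbon monoxide between them hold every atom of the ring, and all of this belongs to the same step, with one saddle point between the ring and the two products. How high is that saddle point?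

No structure was relaxed in a solvent: each number there rests on single points at the gas-phase geometries and is set against the gas phase; energies are electronic, at B3LYP-D3(BJ)/def2-SVP, the barrier counted from the minimum at the reactant end of the path; 0.5 kcal/mol or less counts as about the same. For this step the calculation gives a barrier of 51.1 kcal/mol in the gas phase. In the conductor-like model acetonitrile raises the barrier by 6.5 kcal/mol and toluene raises it by 3.4 kcal/mol. In SMD acetonitrile raises the barrier by 8.3 kcal/mol and toluene raises it by 5.1 kcal/mol. For acetonitrile SMD leaves the barrier 1.8 kcal/mol above the conductor-like model's, the larger of the two gaps between the models. The charges are IAO charges. The labelled atoms are the ring atoms N9, C3, C8, C2 and C4 and the oxygen O7 on C3; at them N9-C3 and C3-C8 break, N9-C4 and C8-C2 rise to double bonds, C2-C4 drops to a single bond and C3-O7 ends as a triple bond. Signs aside, the labelled atoms bear about as much charge at the transition state as at the reactant end of the path: within 0.10 e. Of every 100 of the 8,461 steps computed alike whose labelled atoms bear about as much charge, signs aside, at the transition state, within 0.10 e, acetonitrile in the conductor-like model lowers the barrier in 54, leaves it about the same in 33 and raises it in 13: this step is one of the 13 with the higher barrier; in SMD acetonitrile raises this step's barrier.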